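`C#[C:8][CH2:6][OH:2].CO[C:5]#[N:3]`

Two bonds have to be made, C8-C5 and H2-N3, and two have to be broken, C6-C8 and O2-H2. Look at the partners. In `C#[C:8][CH2:6][OH:2]` the alkyne carbon C8 hangs on the methylene carbon C6, and C6 carries the oxygen O2 with its hydrogen H2. In `CO[C:5]#[N:3]` the cyano carbon C5 carries a methoxy group and is triple-bonded to N3. Read across the arrow: the alkynyl end has changed its home from C6 to C5, and H2 has gone from O2 to N3. C6-O2 rises to a double bond, which leaves C6 and O2 as `[CH2:6]=[O:2]`. C5-N3 ends up as a double bond, which gives `[H]/[N:3]=[C:5](\[C:8]#C)OC`, with the former H2 on N3 and the methoxy group still on C5.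

At the saddle point the reacting atoms form a ring of six atoms: C8, C5, N3, H2, O2 and C6. The saddle point and the minima on both sides were optimised at B3LYP-D3(BJ)/def2-SVP in gas phase, and every other level in this account is a single point on those structures. Before I plan anything around this step I ask two things. How high is the barrier? And how far does that number differ from one level to the next, with the structures held as they are?

Barriers are counted from the separated molecules; unless something else is named they are given in electronic energy, in the gas phase, at B3LYP-D3(BJ)/def2-SVP.

Take the level with the same basis set first. In electronic energy in the gas phase, the change from B3LYP-D3(BJ)/def2-SVP to B3LYP/def2-SVP//B3LYP-D3(BJ)/def2-SVP raises the barrier, counted from the separated molecules, by 5.5 kcal/mol. Now a level with another functional and another basis set. In electronic energy in the gas phase, the change from B3LYP-D3(BJ)/def2-SVP to M06-2X/def2-TZVP//B3LYP-D3(BJ)/def2-SVP raises the barrier, counted from the separated molecules, by 15.9 kcal/mol. Last comes a level with a third functional on that basis set. In electronic energy in the gas phase, the change from B3LYP-D3(BJ)/def2-SVP to ωB97M-V/def2-TZVP//B3LYP-D3(BJ)/def2-SVP raises the barrier, counted from the separated molecules, by 15.9 kcal/mol.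

Now the barriers themselves, in the same order. The starting point is a barrier of 33.4 kcal/mol in electronic energy above the separated molecules at B3LYP-D3(BJ)/def2-SVP in the gas phase. Next comes a barrier of 38.8 kcal/mol in electronic energy above the separated molecules at B3LYP/def2-SVP//B3LYP-D3(BJ)/def2-SVP in the gas phase. Then the calculation has a barrier of 49.2 kcal/mol in electronic energy above the separated molecules at M06-2X/def2-TZVP//B3LYP-D3(BJ)/def2-SVP in the gas phase. The last of the four is a barrier of 49.2 kcal/mol in electronic energy above the separated molecules at ωB97M-V/def2-TZVP//B3LYP-D3(BJ)/def2-SVP in the gas phase.

One question remains for anyone weighing the step as a whole: what does the change from the two starting molecules to `C=O` and `[H]/N=C(\C#C)OC` come to? The optimised structures give a reaction energy in electronic energy between the separate, relaxed molecules of the two sides at B3LYP-D3(BJ)/def2-SVP in the gas phase that comes to -12.9 kcal/mol. Next in the order stands a reaction energy in electronic energy between the separate, relaxed molecules of the two sides at B3LYP/def2-SVP//B3LYP-D3(BJ)/def2-SVP in the gas phase that comes to -11.9 kcal/mol. After it comes a reaction energy in electronic energy between the separate, relaxed molecules of the two sides at M06-2X/def2-TZVP//B3LYP-D3(BJ)/def2-SVP in the gas phase that comes to -6.0 kcal/mol. The list closes with a reaction energy in electronic energy between the separate, relaxed molecules of the two sides at ωB97M-V/def2-TZVP//B3LYP-D3(BJ)/def2-SVP in the gas phase that comes to -8.9 kcal/mol.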